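A: Start with what the forecaster could see. It had the drawn structures, the list of bonds that change, and the question asked. It had no energy, no length and no bond order from any calculation.

B: And the structures themselves?

A: One molecule, `C[C@@H:5]([CH:1]=[O:3])[C:6](=O)[NH2:2]`. C5 carries a methyl group, the formyl carbon C1 and the amide carbon C6. C1 holds H1 and O3, and C6 holds the amino nitrogen N2. Three molecules come out: `[C-]#[O+]`, `CC=C=O` and `N`.

B: Then the bookkeeping is plain. C1-H1 breaks, N2-H1 forms, C6-N2 breaks and C5-C1 breaks.

A: Yes, and the reacting atoms C1, H1, N2, C6 and C5 close a ring of five atoms at the saddle point.

B: What did the forecaster make of that?

A: The forecaster reasoned that several strong bonds would have to give way in a single transition state. It expected the formyl hydrogen to be costly to pull off. It expected the amide bond to be costly to cleave as well. The forecaster judged that the new fragments would pay back only part of this, so the barrier should be very high.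

B: And the look of the saddle point?

A: The forecaster assumed that the products would lie well above the reactant in energy. It therefore expected a late transition state. The amide bond should then be largely broken there, and the new bond from nitrogen to hydrogen should be on its way to its final length.

B: Now the calculation. Geometry before energy, please.

A: The saddle point shows lengths of 1.23 Å for N2-H1 and 1.51 Å for C1-H1 and 1.51 Å for C6-N2 and 2.07 Å for C5-C1 at the transition state. For reference, the starting minimum has C6-N2 measuring 1.37 Å at the reactant end of the path and C5-C1 measuring 1.53 Å.

B: How far along are the bonds, counted by bond order?

A: A word on definitions: the charges are IAO charges and the bond orders are of Wiberg's kind, in the IAO basis, at B3LYP-D3(BJ)/def2-SVP. For the hydrogen transfer, N2-H1 has made 54% of its change in bond order at the transition state, and C1-H1 has made 57% of its change in bond order. For the carbon skeleton, C5-C1 has made 53% of its change in bond order.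

B: And the amide bond?

A: There C6-N2 has made 29% of its change in bond order. As for the sequence, along the path C6-N2 lags behind N2-H1, and along the path C6-N2 lags behind C5-C1.

B: Does an intermediate appear between these events?

A: The calculation finds that the path runs in one stage. Over all four bonds, on average the four forming and breaking bonds stand at 48% of their change in bond order at the transition state.

B: Where does the charge go while H1 moves?

A: The calculation gives a charge of 0.08 e on H1 at the reactant end of the path and then a charge of 0.22 e on H1 at the transition state.

B: Then the energies. What convention?

A: Here energies are given in electronic energy at ωB97M-V/def2-TZVP//B3LYP-D3(BJ)/def2-SVP in the gas phase, unless something else is named, and a barrier is counted from the minimum at the reactant end of the path. The calculation gives a 58.7 kcal/mol barrier in electronic energy above the minimum at the reactant end of the path at ωB97M-V/def2-TZVP//B3LYP-D3(BJ)/def2-SVP in the gas phase.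

B: And the far end of the path?

A: The calculation gives a reaction energy of 32.7 kcal/mol in electronic energy between the minima at the two ends of the path at ωB97M-V/def2-TZVP//B3LYP-D3(BJ)/def2-SVP in the gas phase.

B: Go through the guesses one at a time. The height of the climb?

A: On that, the blind forecast of 70.0 kcal/mol for the barrier in electronic energy above the minimum at the reactant end of the path at ωB97M-V/def2-TZVP//B3LYP-D3(BJ)/def2-SVP in the gas phase came out 11.3 kcal/mol too high.

B: The place of the saddle point along the path?

A: The blind forecast that the transition state would be late does not hold: the saddle point is central.

B: The new bond to hydrogen?

A: The blind forecast of 1.35 Å for N2-H1 at the transition state came out 0.12 Å too long, which counts as a hit.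

B: And the amide bond?

A: The forecast of 2.00 Å for C6-N2 came out 0.49 Å too long.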